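Start with what sits around the reacting atoms. In `CCC(C)=[C:4]=[O:3]` the carbon C4 stands between O3 and a carbon bearing a methyl and an ethyl group. In `O=[C:5]=[CH:9]Br` the carbon C5 carries an oxygen and is joined to C9, which bears a bromine and a hydrogen. The step as drawn is `CCC(C)=[C:4]=[O:3].O=[C:5]=[CH:9]Br>>CC/C(C)=[C:4]1/[O:3][C:5](=O)[C@@H:9]1Br`. As drawn, from left to right, this step is a [2+2] cycloaddition of two ketenes to a 4-alkylidene beta-lactone (the diketene type). Reading across the arrow, C9-C4 and C5-O3 form, while C9-C5 and C4-O3 each drop to a single bond. The drawn product has a four-membered ring holding one oxygen.

The forecaster expected the two alkyl groups to enrich C4 and the bromine to make C9 a better target, but it mistook the polarity: in ketenes a carbonyl carbon such as C4 is electrophilic and a terminal carbon such as C9 is nucleophilic. On that mistaken premise, it pictured C4 attacking C9 and O3 then closing onto C5. Bending both ketenes and building up charge separation should still cost energy, so the forecaster expected a real climb. Trading two cumulated double bonds for two single bonds and a ring should release energy. The forecaster reasoned that the four-membered ring would eat into that gain, and it still expected the product to lie clearly below the separated ketenes.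

Now for the energies. The level is ωB97M-V/def2-TZVP//B3LYP-D3(BJ)/def2-SVP in the gas phase and the energies are given in electronic energy, unless something else is named; a barrier is counted from the separated molecules. How high is the climb? The calculation arrives at a barrier in electronic energy above the separated molecules at ωB97M-V/def2-TZVP//B3LYP-D3(BJ)/def2-SVP in the gas phase that comes to 20.3 kcal/mol. The blind forecast of 26.0 kcal/mol for the barrier in electronic energy above the separated molecules at ωB97M-V/def2-TZVP//B3LYP-D3(BJ)/def2-SVP in the gas phase came out 5.7 kcal/mol too high.

Next, keep the geometries and swap the method. With the saddle point and the minima on both sides kept as optimised at B3LYP-D3(BJ)/def2-SVP, the barrier in electronic energy above the separated molecules in the gas phase comes to 17.8 kcal/mol at B3LYP-D3(BJ)/def2-SVP, 19.3 kcal/mol at B3LYP-D3(BJ)/def2-TZVP, 22.1 kcal/mol at M06-2X/def2-TZVP and 20.3 kcal/mol at ωB97M-V/def2-TZVP. Two of those changes are worth spelling out against the level that built the geometries. In electronic energy in the gas phase, the change from B3LYP-D3(BJ)/def2-SVP to B3LYP-D3(BJ)/def2-TZVP//B3LYP-D3(BJ)/def2-SVP raises the barrier, counted from the separated molecules, by 1.5 kcal/mol. In electronic energy in the gas phase, the change from B3LYP-D3(BJ)/def2-SVP to M06-2X/def2-TZVP//B3LYP-D3(BJ)/def2-SVP raises the barrier, counted from the separated molecules, by 4.4 kcal/mol.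

Where does the step lead? The path ends with a reaction energy of -32.6 kcal/mol in electronic energy between the minima at the two ends of the path at ωB97M-V/def2-TZVP//B3LYP-D3(BJ)/def2-SVP in the gas phase. The geometry's own level has a reaction energy of -30.9 kcal/mol in electronic energy between the minima at the two ends of the path at B3LYP-D3(BJ)/def2-SVP in the gas phase. The step also has a reaction energy of -36.4 kcal/mol in electronic energy between the separate, relaxed molecules of the two sides at ωB97M-V/def2-TZVP//B3LYP-D3(BJ)/def2-SVP in the gas phase. The blind forecast of -18.0 kcal/mol for the reaction energy in electronic energy between the separate, relaxed molecules of the two sides at ωB97M-V/def2-TZVP//B3LYP-D3(BJ)/def2-SVP in the gas phase came out 18.4 kcal/mol too high.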